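`FC(F)[CH2:4][OH:3].COc1ccccc1[C:5](C(F)(F)F)=[O:9]>>FC(F)[CH:4]=[O:3].COc1ccccc1[C@H:5](C(F)(F)F)[OH:9]`

`FC(F)[CH2:4][OH:3].FC(F)(F)[C:5](C1OCCO1)=[O:9]>>FC(F)[CH:4]=[O:3].FC(F)(F)[C@@H:5](C1OCCO1)[OH:9]`

The two reactions drawn here belong to one class: read from left to right, each is an uncatalysed transfer of two hydrogens from an alcohol to a carbonyl group.

Both reactions share the alcohol `[OH:3][CH2:4]C(F)F`, a two-carbon molecule in which C4 bears O3, H4, another hydrogen and a difluoromethyl group, and O3 bears H3. Both also share a ketone carbon, C5, which is doubly bonded to O9 and carries a trifluoromethyl group. The ketone of the 2-methoxyphenyl member is `COc1ccccc1C(=O)C(F)(F)F`, and that of the 1,3-dioxolan-2-yl member is `O=C(C1OCCO1)C(F)(F)F`.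

The bond changes are the same in the two members. Two bonds form, H4-C5 and H3-O9, and two break, H4-C4 and O3-H3. As drawn, C4-O3 rises to a double bond and C5-O9 drops to a single bond.

The one group that is changed sits directly on C5, the atom at which H4-C5 forms. In the 2-methoxyphenyl member it is a benzene ring joined to C5 through one ring carbon, with a methoxy group on the neighbouring ring carbon. In the 1,3-dioxolan-2-yl member it is a saturated five-membered ring of three carbons and two oxygens, joined to C5 through the carbon that lies between the two oxygens.

Both members give the aldehyde `[O:3]=[CH:4]C(F)F`, difluoroacetaldehyde. The second product is a secondary alcohol in which C5 carries the former H4, O9 with the former H3, the trifluoromethyl group and the changed group: `COc1ccccc1[C@@H](O)C(F)(F)F` for the 2-methoxyphenyl member and `O[C@H](C1OCCO1)C(F)(F)F` for the 1,3-dioxolan-2-yl member.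

Two barriers that lie 1.0 kcal/mol or less apart count as too close to call; one set of geometries, from B3LYP-D3(BJ)/def2-SVP, serves both levels; the zero of both barriers is the separated molecules; every barrier below is an electronic energy in the gas phase.

At B3LYP-D3(BJ)/def2-SVP, the 2-methoxyphenyl member has a barrier of 19.5 kcal/mol and the 1,3-dioxolan-2-yl member one of 18.4 kcal/mol: the two lie 1.1 kcal/mol apart, and the 1,3-dioxolan-2-yl member has the lower barrier.

For the 2-methoxyphenyl member the barrier at B3LYP-D3(BJ)/def2-TZVP is 26.7 kcal/mol, for the 1,3-dioxolan-2-yl member it is 26.5 kcal/mol: 0.2 kcal/mol apart, and so too close to call.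

The change from B3LYP-D3(BJ)/def2-SVP to B3LYP-D3(BJ)/def2-TZVP moves the 2-methoxyphenyl member's barrier by +7.2 kcal/mol and the 1,3-dioxolan-2-yl member's by +8.1 kcal/mol; the gap, the 1,3-dioxolan-2-yl member's barrier less the 2-methoxyphenyl member's, goes from -1.1 kcal/mol to -0.2 kcal/mol: a move of 0.9 kcal/mol.

Across 271 counted pairs of 267 reactions in this class, barriers move by 5.6 kcal/mol in the median, gaps by 0.4 kcal/mol, each taken without its sign; in eight of ten pairs the gap moves by 0.8 kcal/mol at most; taken over the 163 pairs whose gap is called at B3LYP-D3(BJ)/def2-SVP: the same order at B3LYP-D3(BJ)/def2-TZVP in 129, the other order in none, too close to call in 34; the class's count takes in this pair too.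

For a further pair of this class, the gap at B3LYP-D3(BJ)/def2-SVP stands for the gap at B3LYP-D3(BJ)/def2-TZVP, give or take 0.8 kcal/mol in eight cases of ten; against a gap's 0.4 kcal/mol, a barrier's own median move is 5.6 kcal/mol: twice as much or more; none of these numbers says how accurate either level is.

This pair's gap moves by 0.9 kcal/mol, beyond the allowance of 0.8 kcal/mol; the 1,3-dioxolan-2-yl member has the lower barrier at B3LYP-D3(BJ)/def2-SVP; at B3LYP-D3(BJ)/def2-TZVP the two are too close to call.

How often such an estimate holds was counted on some computed cases of the class; for further cases it may hold less often.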